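`COC/[CH:6]=[CH:5]/[CH2:2][O:4][C:8](C)=[CH2:1]`

Let us start with what has to be made and what has to be broken. C1-C6 forms, and O4-C2 breaks. Here is the whole step with its labels on the board: `COC/[CH:6]=[CH:5]/[CH2:2][O:4][C:8](C)=[CH2:1]>>COC[C@@H:6]([CH2:1][C:8](C)=[O:4])[CH:5]=[CH2:2]`.

We read the rest off the drawing. In `COC/[CH:6]=[CH:5]/[CH2:2][O:4][C:8](C)=[CH2:1]`, O4 links the methylene carbon C2 to C8, and C8 carries a methyl group and the terminal methylene C1. Beyond C2 come C5 and C6, joined by a double bond, and C6 bears the methoxymethyl arm. Around the new bond and the broken one, four others change their order. C8-O4 rises to a double bond, and C2-C5 rises to a double bond. C1-C8 drops to a single bond, and C5-C6 drops to a single bond. What we end up with is `COC[C@@H:6]([CH2:1][C:8](C)=[O:4])[CH:5]=[CH2:2]`: a methyl ketone, a vinyl group, and a stereocentre at C6.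

At the saddle point the reacting atoms form a ring of six atoms, and its shape is a chair. That saddle point and the minima on both sides of it are optimised at B3LYP-D3(BJ)/def2-SVP in the gas phase; every other level we bring in is a single point on those structures.

Now our questions. How high is the barrier? And how does the number differ when we hand the same structures to another level? Before any energy goes on the board we fix our convention: unless something else is named, an energy here is an electronic energy at B3LYP-D3(BJ)/def2-SVP in the gas phase, and a barrier is counted from the reactant at its lowest located minimum.

We take the shifts before the barriers, and we begin inside the geometry's own level, with its dispersion term: at B3LYP-D3(BJ)/def2-SVP, in electronic energy, the D3(BJ) dispersion term lowers the barrier, counted from the reactant at its lowest located minimum, by 4.3 kcal/mol.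

Next we leave that level for the others, one name at a time. For the second name on our list, set against B3LYP-D3(BJ)/def2-SVP, PBE0-D3(BJ)/def2-TZVP//B3LYP-D3(BJ)/def2-SVP raises the barrier, counted from the reactant at its lowest located minimum, by 1.7 kcal/mol, both in electronic energy in the gas phase. For the third, set against B3LYP-D3(BJ)/def2-SVP, ωB97M-V/def2-TZVP//B3LYP-D3(BJ)/def2-SVP raises the barrier, counted from the reactant at its lowest located minimum, by 5.0 kcal/mol, both in electronic energy in the gas phase. Then come two levels that share a functional and differ in basis set. For one of them, set against B3LYP-D3(BJ)/def2-SVP, ωB97X-D/6-311+G(d,p)//B3LYP-D3(BJ)/def2-SVP raises the barrier, counted from the reactant at its lowest located minimum, by 4.0 kcal/mol, both in electronic energy in the gas phase. For the other, set against B3LYP-D3(BJ)/def2-SVP, ωB97X-D/def2-SVP//B3LYP-D3(BJ)/def2-SVP raises the barrier, counted from the reactant at its lowest located minimum, by 6.4 kcal/mol, both in electronic energy in the gas phase.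

With the shifts written down, we put the barriers themselves beside them: keeping the structures of the saddle point and of the minima on both sides as B3LYP-D3(BJ)/def2-SVP gave them, the barrier in electronic energy above the reactant at its lowest located minimum in the gas phase is 27.6 kcal/mol at B3LYP-D3(BJ)/def2-SVP, 31.9 kcal/mol at B3LYP/def2-SVP, 29.3 kcal/mol at PBE0-D3(BJ)/def2-TZVP, 32.7 kcal/mol at ωB97M-V/def2-TZVP, 31.6 kcal/mol at ωB97X-D/6-311+G(d,p) and 34.0 kcal/mol at ωB97X-D/def2-SVP.

What about the other side of the step, the energy of reaction? We write it out for three of these levels. The geometry's own level yields a reaction energy in electronic energy between the separate, relaxed molecules of the two sides at B3LYP-D3(BJ)/def2-SVP in the gas phase that comes to -20.1 kcal/mol. The second name on our list comes with a reaction energy in electronic energy between the separate, relaxed molecules of the two sides at PBE0-D3(BJ)/def2-TZVP//B3LYP-D3(BJ)/def2-SVP in the gas phase that comes to -18.7 kcal/mol. And for the third we write down a reaction energy in electronic energy between the separate, relaxed molecules of the two sides at ωB97M-V/def2-TZVP//B3LYP-D3(BJ)/def2-SVP in the gas phase that comes to -20.0 kcal/mol.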